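Which end of the alkyne does the oxygen of this cyclic nitrone bond to, and how high is the barrier each way?

Good question, and we can begin with nothing but the drawings. Here is the nitrone, with its reacting atoms numbered: `C1C[N+:1]([O-:2])=[CH:7]C1`. It is a five-membered ring. N1 sits in the ring and carries a positive charge, and O2 is attached to it outside the ring, with a negative charge on that oxygen. N1 is double-bonded to C7, a ring carbon that bears one hydrogen and is joined to a methylene group of the ring. The reactive unit therefore runs O2, N1, C7, with an end atom on either side of the nitrogen. Now the partner: `CCC[C:9]#[C:5]C`. Its triple bond joins C5 and C9. C5 carries a methyl group and C9 carries a propyl chain.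

Each molecule offers two ends, so they can be paired in two ways. Path 1 is drawn like this: `C1C[N+:1]([O-:2])=[CH:7]C1.CCC[C:9]#[C:5]C>>CCC[C:9]1=[C:5](C)[C@H:7]2CCC[N:1]2[O:2]1`. Here C7-C5 forms and O2-C9 forms. The methyl group ends up on the carbon bonded to C7, and the propyl chain on the carbon bonded to O2. Path 2 swaps the pairing: `C1C[N+:1]([O-:2])=[CH:7]C1.CCC[C:9]#[C:5]C>>CCC[C:9]1=[C:5](C)[O:2][N:1]2CCC[C@H:7]21`. Here C7-C9 forms and O2-C5 forms. The propyl chain now ends up on the carbon bonded to C7, and the methyl group on the carbon bonded to O2. On either path C7-N1 drops to a single bond, and the drawn product keeps a double bond between C5 and C9. Each product holds a new five-membered ring of O2, N1, C7, C5 and C9, fused to the old ring at N1 and C7: `CCCC1=C(C)[C@H]2CCCN2O1` on path 1 and `CCCC1=C(C)ON2CCC[C@@H]12` on path 2.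

Can the drawings alone tell these two apart? The forecaster reasoned that methyl and propyl would act alike electronically, leaving little bias between the alkyne carbons. The forecaster thought that C7 would be the tighter end of the nitrone and that O2 would be the open one. The forecaster argued that the propyl chain should go to the oxygen end and the methyl group to C7. It reasoned that the new carbon-carbon bond would be the further developed of the two. The forecaster expected that path 1 would have the lower barrier.

For the energies, the level is ωB97M-V/def2-TZVP//B3LYP-D3(BJ)/def2-SVP in the gas phase, the energies are given in electronic energy and a barrier is counted from the separated molecules, unless something else is named. On the two barriers, the blind forecast that path 1 would have the lower barrier does not hold: the barrier in electronic energy above the separated molecules at ωB97M-V/def2-TZVP//B3LYP-D3(BJ)/def2-SVP in the gas phase on path 1, 15.3 kcal/mol, and that on path 2, 15.0 kcal/mol, are about the same. Side by side, the barrier in electronic energy above the separated molecules at ωB97M-V/def2-TZVP//B3LYP-D3(BJ)/def2-SVP in the gas phase of path 2 and that of path 1 lie 0.3 kcal/mol apart, which counts as about the same. Path 2 and path 1 lie too close to name a winner.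

That leaves the transition states to look at. Each has its reacting atoms in a ring of five atoms. A word on the yardstick comes next: by bond order is meant the Wiberg bond order in the IAO basis, at B3LYP-D3(BJ)/def2-SVP. How far have the new bonds come at the saddle point? C7-C5 has covered 34% of the way to its product bond order at the transition state of path 1, and O2-C9 has covered 29% of the way to its product bond order. Turning to the other pairing, C7-C9 has covered 35% of the way to its product bond order at the transition state of path 2, and O2-C5 has covered 29% of the way to its product bond order. The transition state is early in both paths, and the two paths are about the same in the mean share of their change in bond order that the two forming bonds have made and the synchronicity, all at the transition state.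

Now look at the far end of each path, the two products. The reaction energy in electronic energy between the separate, relaxed molecules of the two sides at ωB97M-V/def2-TZVP//B3LYP-D3(BJ)/def2-SVP in the gas phase on path 1, -48.8 kcal/mol, and that on path 2, -49.7 kcal/mol, are about the same.

One more look at the barriers remains, with the method that supplied the geometries: the barrier in electronic energy above the separated molecules at B3LYP-D3(BJ)/def2-SVP in the gas phase on path 1, 10.5 kcal/mol, and that on path 2, 10.4 kcal/mol, are about the same.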